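Take the step as drawn, `O=[N+]([O-])/[CH:2]=[CH:9]/[CH:4]=[CH2:6].c1cncc(C[CH:7]=[O:1])c1>>O=[N+]([O-])[C@@H:2]1[CH:9]=[CH:4][CH2:6][O:1][C@H:7]1Cc1cccnc1`. The nitro group sits on C2, at one end of a chain of four carbons, and the other end, C6, is a bare methylene end. On the other partner the carbonyl carbon C7 carries a methylene group that links it to a pyridine ring, and the oxygen O1 carries nothing else.

As drawn, from left to right, this step is a hetero-Diels-Alder reaction of a diene with a heterodienophile.

Which bonds have to change? C2-C7 forms and C6-O1 forms, so two new bonds close a ring of six atoms. C7-O1, C2-C9 and C4-C6 each drop to a single bond, and C9-C4 rises to a double bond.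

What should such a step cost? The forecaster reasoned that the nitro group would draw electron density out of the diene and suit it to electron-rich partners. The forecaster judged an aldehyde carbonyl a poor match for such a diene. The forecaster thought carbonyl groups sluggish because the carbon-oxygen pi bond is strong. The step would have no catalyst to help it.

And what should it release? The forecaster reasoned that exchanging a carbon-carbon pi bond and a carbon-oxygen pi bond for two sigma bonds would release energy. The forecaster thought the release would be smaller than in an all-carbon case because the carbonyl pi bond is strong. The forecaster reasoned that the nitro group would also give up its conjugation with the diene. The step should still end downhill.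

How high is the barrier, then? What follows is electronic energy at ωB97M-V/def2-TZVP on geometries from B3LYP-D3(BJ)/def2-SVP in the gas phase, with each barrier counted from the separated molecules, wherever nothing else is named. The calculation finds a barrier that comes to 21.3 kcal/mol above the separated molecules, in electronic energy at ωB97M-V/def2-TZVP//B3LYP-D3(BJ)/def2-SVP in the gas phase. The blind forecast of 29.0 kcal/mol for the barrier in electronic energy above the separated molecules at ωB97M-V/def2-TZVP//B3LYP-D3(BJ)/def2-SVP in the gas phase came out 7.7 kcal/mol too high.

What if the count starts elsewhere? The two partners can rest in a complex at the reactant end of the path. That start gives a barrier that comes to 27.5 kcal/mol above the complex of the two partners, in electronic energy at ωB97M-V/def2-TZVP//B3LYP-D3(BJ)/def2-SVP in the gas phase. Counted from the complex of the two partners the barrier in electronic energy at B3LYP-D3(BJ)/def2-SVP in the gas phase is 8.4 kcal/mol higher than counted from the separated molecules. One caution: in a basis of this size each partner borrows the other's basis functions once the two are close, which lowers the complex and the transition state by a few kcal/mol against the separated molecules (basis-set superposition).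

What do other levels say about the same structures? One set of structures, the saddle point and the minima on both sides as optimised at B3LYP-D3(BJ)/def2-SVP, gives a barrier in electronic energy above the separated molecules in the gas phase of 14.6 kcal/mol at B3LYP-D3(BJ)/def2-SVP, 20.0 kcal/mol at B3LYP-D3(BJ)/def2-TZVP, 19.1 kcal/mol at M06-2X/6-311+G(d,p) and 21.3 kcal/mol at ωB97M-V/def2-TZVP. On the shifts, with B3LYP-D3(BJ)/def2-SVP as the reference, B3LYP-D3(BJ)/def2-TZVP//B3LYP-D3(BJ)/def2-SVP gives a barrier, counted from the separated molecules, that is 5.4 kcal/mol higher, in electronic energy in the gas phase. For the second comparison, with B3LYP-D3(BJ)/def2-SVP as the reference, M06-2X/6-311+G(d,p)//B3LYP-D3(BJ)/def2-SVP gives a barrier, counted from the separated molecules, that is 4.5 kcal/mol higher, in electronic energy in the gas phase.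

Where does the step lead? The step has a reaction energy that comes to -28.9 kcal/mol between the separate, relaxed molecules of the two sides, in electronic energy at ωB97M-V/def2-TZVP//B3LYP-D3(BJ)/def2-SVP in the gas phase. The blind forecast of -18.0 kcal/mol for the reaction energy in electronic energy between the separate, relaxed molecules of the two sides at ωB97M-V/def2-TZVP//B3LYP-D3(BJ)/def2-SVP in the gas phase came out 10.9 kcal/mol too high. The path shows a reaction energy that comes to -22.7 kcal/mol between the minima at the two ends of the path, in electronic energy at ωB97M-V/def2-TZVP//B3LYP-D3(BJ)/def2-SVP in the gas phase. The calculation also has a reaction energy that comes to -19.6 kcal/mol between the minima at the two ends of the path, in electronic energy at B3LYP-D3(BJ)/def2-SVP in the gas phase.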